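Problem: for the fragmentation `O=[CH:2][NH:4][NH2:8]>>O=[CH2:2].[H]/[N:8]=[N:4]/[H]`, how high is the barrier, and what are the lengths of C2-H8, N8-H8 and N4-C2 at the transition state? For the convention of the answer, the level is B3LYP-D3/TZVP in the gas phase and the energies are given in electronic energy, unless something else is named; a barrier is counted from the reactant as the data set optimised it on its own. The energies are the RGD1 data set's own, at B3LYP-D3/TZVP; the set assigned the saddle point to this reaction with a trained classifier and reports no path followed from it at a DFT level; bond orders and charges are ours, at B3LYP-D3(BJ)/def2-SVP on the data set's geometries.

Solution. The reactant `[NH2:8][NH:4][CH:2]=O` holds a formyl carbon, C2, bonded to N4. N4 is bonded to the terminal nitrogen N8, and H8 is a hydrogen on N8. The products are `[CH2:2]=O` and `[H]/[N:8]=[N:4]/[H]`. Setting the drawn structures side by side shows what has to change. C2-H8 forms. N8-H8 breaks. N4-C2 breaks. N4-N8 rises to a double bond. The four reacting atoms C2, N4, N8 and H8 close a ring of four atoms at the saddle point, and the solver has to settle how high such an arrangement lies and how stretched each bond is in it.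

On the height, the forecaster reasoned that a four-membered ring would give the moving hydrogen poor overlap with both of its partners. It reasoned that the nitrogen lone pair of N4 is shared with the carbonyl group, so that N4-C2 should be harder to stretch than an ordinary single bond. The forecaster judged the nitrogen-nitrogen double bond of the product to be weak, and it expected the reaction to cost energy and the saddle point to be raised by that. From these grounds it guessed a barrier of the size it thought typical of four-centre eliminations.

The calculation gives a barrier of 96.9 kcal/mol in electronic energy at B3LYP-D3/TZVP in the gas phase (above the reactant as the data set optimised it on its own). On the height, the blind forecast of 66.0 kcal/mol for the barrier in electronic energy at B3LYP-D3/TZVP in the gas phase (above the reactant as the data set optimised it on its own) came out 30.9 kcal/mol too low. For the balance between the two sides the calculation gives a reaction energy of 51.5 kcal/mol in electronic energy at B3LYP-D3/TZVP in the gas phase (between the molecules of the two sides, each as the data set optimised it on its own). The back reaction, in which the two products combine, has a reverse barrier of 45.4 kcal/mol in electronic energy at B3LYP-D3/TZVP in the gas phase (above the separate products, each as the data set optimised it on its own).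

On the geometry, the forecaster expected a late transition state. It reasoned that N4-C2 should therefore be strongly stretched there. The forecaster thought that the hydrogen moves easily once the heavy atoms are in position, so that N8-H8 should be only moderately elongated.

The calculated saddle point shows 1.30 Å for C2-H8 and 1.53 Å for N8-H8 and 1.73 Å for N4-C2 at the transition state. For the nitrogen-hydrogen distance, the forecast of 1.35 Å for N8-H8 came out 0.18 Å too short. For the carbon-nitrogen distance, the forecast of 1.95 Å for N4-C2 came out 0.22 Å too long.

The bond orders put the same question in another measure, and here by bond order is meant the Wiberg bond order in the IAO basis, by charge the IAO charge, at B3LYP-D3(BJ)/def2-SVP on the data set's geometries. On the two breaking bonds: the bond order of N4-C2 at the transition state, 0.62, is larger than that of N8-H8, 0.30. The calculation also gives C2-H8 with a bond order of 0.54 at the transition state and N4-N8 with a bond order of 1.32. On the position of the saddle point between the two sides: on average the three forming and breaking bonds stand at 59% of their change in bond order, and this is a central transition state.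

In short: a barrier of 96.9 kcal/mol in electronic energy at B3LYP-D3/TZVP in the gas phase (above the reactant as the data set optimised it on its own); C2-H8 at 1.30 Å and N8-H8 at 1.53 Å and N4-C2 at 1.73 Å at the transition state.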